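Take the bonds that have to be made and broken in `O=[S:4]1CCCC1.C[C@:5]1(C(F)(F)F)[O:6][O:1]1>>O=[S:4]1(=[O:6])CCCC1.C[C:5](C(F)(F)F)=[O:1]`: S4-O6 forms, O6-O1 breaks and O6-C5 breaks. The step drawn here, read from left to right, is an oxidation of a sulfoxide to a sulfone by a dioxirane.

Now read the two molecules off the board, one at a time. The sulfoxide `O=S1CCCC1` is a five-membered ring of one sulfur and four methylene groups, with one oxygen on the sulfur. Its labelled form, `O=[S:4]1CCCC1`, marks that sulfur as S4. The dioxirane `CC1(C(F)(F)F)OO1` is a three-membered ring of one carbon and two oxygens, and that carbon carries a methyl group and a trifluoromethyl group. With labels you get `C[C@:5]1(C(F)(F)F)[O:6][O:1]1`, where the carbon is C5 and the oxygens are O6 and O1.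

Now follow O6. In the dioxirane it is bonded to C5 and to O1, and in the sulfone `O=[S:4]1(=[O:6])CCCC1` it stands on S4 as the second oxygen there, so the ring has to open at two of its three bonds. O1 stays on C5 in `C[C:5](C(F)(F)F)=[O:1]`, and O1-C5 rises to a double bond.

You need two conventions for the walk along the path from the reactant end. What follows is electronic energy at B3LYP-D3(BJ)/def2-SVP in the gas phase, with each barrier counted from the complex of the two partners, wherever nothing else is named. The bond orders are of Wiberg's kind, in the IAO basis.

Start with the three labels on the board, S4-O6, O6-O1 and O6-C5, and look at their lengths and orders. The point at 3% of the stretch of the path in which the bonds change has an electronic energy at B3LYP-D3(BJ)/def2-SVP in the gas phase of 1.9 kcal/mol above the complex of the two partners, with 2.50 Å for S4-O6 (bond order 0.09), 1.58 Å for O6-O1 (0.84), 1.38 Å for O6-C5 (0.93).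

How high is the pass on this path? The computed climb comes out as a barrier of 3.0 kcal/mol in electronic energy above the complex of the two partners at B3LYP-D3(BJ)/def2-SVP in the gas phase. Beside that stands a barrier of 13.0 kcal/mol in electronic energy above the complex of the two partners at ωB97M-V/def2-TZVP//B3LYP-D3(BJ)/def2-SVP in the gas phase.

Where does the transition state lie? The transition state comes at 21% of the stretch of the path in which the bonds change. Judged by how far the bond changes have come at the transition state, 20% on average (under 40% early, over 60% late), the transition state is early; the per cent of the stretch says where it lies on the way, which is another measure.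

At the transition state, how does O6-O1 stand against the other two bonds on O6? O6-O1 is further along than S4-O6 at the transition state, and O6-O1 is further along than O6-C5 at the transition state.

And along the path as a whole, do the bonds change together or one after the other? Along the path S4-O6 lags behind O6-O1, and along the path O6-C5 lags behind O6-O1.

Where does each of the three bonds reach the midpoint of its change? O6-O1 has made half of its change by 30% of the stretch of the path in which the bonds change, S4-O6 has made half of its change by 47% of that stretch, and O6-C5 has made half of its change by 58% of that stretch. The path has a single stage.

Now look again at S4-O6, O6-O1 and O6-C5. The point at 99% of the stretch of the path in which the bonds change has an electronic energy at B3LYP-D3(BJ)/def2-SVP in the gas phase of 55.5 kcal/mol below the complex of the two partners, with 1.47 Å for S4-O6 (bond order 1.09), 2.59 Å for O6-O1 (0.04), 2.16 Å for O6-C5 (0.08). The point at 99% of that stretch is not the path's end: its energy stands 7.9 kcal/mol above the minimum at the product end of the path. The calculation gives a reaction energy of -63.4 kcal/mol in electronic energy between the minima at the two ends of the path at B3LYP-D3(BJ)/def2-SVP in the gas phase. A basis as small as def2-SVP describes oxidised sulfur poorly. On the same geometries the more reliable ωB97M-V/def2-TZVP gives this step a reaction energy of -77.6 kcal/mol.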